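`CC[C:6]1=[CH:5][S:2][C:4](C)(C)[CH:7]=[CH:9]1>>CC/[C:6]([CH:5]=[S:2])=[CH:9]/[CH:7]=[C:4](C)C`

`C[C:4]1(C)[CH:7]=[CH:9][C:6](c2ccoc2)=[CH:5][S:2]1>>C[C:4](C)=[CH:7]/[CH:9]=[C:6](/c1ccoc1)[CH:5]=[S:2]`

One class holds both reactions shown: taken from left to right as drawn, either one is a six-electron ring opening of a 2H-thiopyran, in which the bond from sulfur to the saturated ring carbon breaks, to an open-chain thiocarbonyl compound with a cis middle double bond.

Both reactions share one skeleton and one set of bond changes. Each left-hand side is a six-membered ring of five carbon atoms and one sulfur atom, and each right-hand side is an open chain. In the ethyl member and the 3-furyl member alike, the ring runs from S2 through C4, C7, C9, C6 and C5 back to S2. C4 carries two methyl groups, and the ring double bonds are C6-C5 and C7-C9. On the right-hand side S2-C4 is gone, and no pair of atoms has a bond that it lacked on the left. S2-C5, C4-C7 and C9-C6 each rise to a double bond, while C7-C9 and C6-C5 each drop to a single bond. One end of the chain is then the S2-C5 double bond, and the other is C4 with its two methyl groups. The one group that is changed stands on C6: an ethyl group in the ethyl member, a 3-furyl group in the 3-furyl member. On both sides C6 is bonded to C5 and C9, so the group sits on an atom whose bonds change. It stands two bonds from S2 and three bonds from C4.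

Two reaction energies within 1.0 kcal/mol of each other are too close to call; otherwise the more negative one is named as the lower; in the solvent model no structure is relaxed again: reactants and products stand as optimised in the gas phase; right-hand side less left-hand side, taken between the reactant and the product, each at its lowest located minimum: that is either member's reaction energy; what is compared throughout is the electronic reaction energy at B3LYP-D3(BJ)/def2-SVP.

In the gas phase, 10.5 kcal/mol is computed as the reaction energy of the ethyl member, 12.7 kcal/mol as that of the 3-furyl member, so that the ethyl member lies 2.2 kcal/mol lower.

The ethyl member has a reaction energy of 8.4 kcal/mol in a conductor-like polarizable continuum model of acetonitrile, the 3-furyl member one of 10.9 kcal/mol; the ethyl member's reaction energy is the lower of the two, by 2.5 kcal/mol.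

The difference, the 3-furyl member's reaction energy less the ethyl member's, is itself a reaction energy: that of a formal exchange, the 3-furyl member's reaction run forwards and the ethyl member's run backwards.

From the gas phase to the conductor-like model of acetonitrile, -2.1 kcal/mol is the shift of the ethyl member's reaction energy and -1.8 kcal/mol that of the 3-furyl member's; that takes the difference from +2.2 kcal/mol to +2.5 kcal/mol: a change of 0.3 kcal/mol.

Within the class (222 counted pairs from 205 reactions), by size, reaction energies shift by 1.5 kcal/mol in the median and differences change by 0.6 kcal/mol; eight in ten differences change by no more than 1.3 kcal/mol; ranking is possible in the gas phase for 181 pairs: in the conductor-like model of acetonitrile the ranking comes out the same in 173, opposite in none, too close to call in 8; this pair was itself counted.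

Looking ahead to the next pair of this class, take the difference as it stands in the gas phase and use that value in the conductor-like model of acetonitrile: eight pairs out of ten stay within 1.3 kcal/mol; in 173 of the 181 ranked pairs the lower member stays the same; one reaction energy alone shifts by 1.5 kcal/mol in the median, at least double the 0.6 kcal/mol of a difference; the 1.3 kcal/mol reflects how the differences scatter, not how accurate the continuum model is.

In this pair the difference changes by 0.3 kcal/mol, within the rule's 1.3 kcal/mol; and the ethyl member keeps the lower reaction energy from the gas phase to the conductor-like model of acetonitrile.

How often such an estimate holds was counted on some computed cases of the class; for further cases it may hold less often.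

With the geometries unchanged, a better level, ωB97M-V/def2-TZVP, gives gas-phase reaction energies of +17.5 kcal/mol for the ethyl member and +19.8 kcal/mol for the 3-furyl member.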